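`O=[C:6]=[CH:5]Cl.Fc1ccc([CH:3]=[O:9])cc1>>O=[C:6]1[C@@H:5](Cl)[C@@H:3](c2ccc(F)cc2)[O:9]1`

`O=[C:6]=[CH:5]Cl.c1csc([CH:3]=[O:9])c1>>O=[C:6]1[C@H:5](Cl)[C@H:3](c2cccs2)[O:9]1`

Each of the two reactions drawn here, read from left to right, is a [2+2] cycloaddition of a ketene with a carbonyl compound to a beta-lactone.

The ketene partner is the same in both reactions: chloroketene, in which C5 carries one chlorine and one hydrogen and is double-bonded to C6, the central carbon, which is also double-bonded to an oxygen of its own. The second partner is an aromatic aldehyde in each case, with C3 as the formyl carbon and O9 as the formyl oxygen. In both reactions two bonds form, C5-C3 and C6-O9, and none is drawn as breaking. C5-C6 drops to a single bond, and C3-O9 drops to a single bond. The aldehyde of the 4-fluorophenyl member has a benzene ring with a fluorine para to the formyl group. The aldehyde of the 2-thienyl member has a thiophene ring, attached to the formyl group through the ring carbon next to sulfur. This ring substituent is the one group that is changed, and it sits directly on C3, an atom of the new bond C5-C3. Each product is a four-membered lactone. In it, O9 is bonded to C3 and C6, C6 retains its carbonyl oxygen, C5 retains its chlorine and hydrogen, and C3 bears one hydrogen and the changed group.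

Gaps of 1.0 kcal/mol or less are left uncalled; all barriers here are electronic energies in the gas phase; the geometries come from B3LYP-D3(BJ)/def2-SVP for both levels; for either member a barrier is the height above the separated molecules.

The 4-fluorophenyl member's barrier stands at 18.1 kcal/mol and the 2-thienyl member's at 17.0 kcal/mol at B3LYP/def2-SVP; the 2-thienyl member's is the lower by 1.1 kcal/mol.

The 4-fluorophenyl member comes to a barrier of 12.3 kcal/mol at B3LYP-D3(BJ)/def2-SVP, the 2-thienyl member to one of 11.4 kcal/mol: 0.9 kcal/mol apart, and so too close to call.

From B3LYP/def2-SVP to B3LYP-D3(BJ)/def2-SVP the 4-fluorophenyl member's barrier moves by -5.8 kcal/mol and the 2-thienyl member's by -5.6 kcal/mol; the gap between the two, counted as the 2-thienyl member's barrier less the 4-fluorophenyl member's, changes from -1.1 kcal/mol to -0.9 kcal/mol, by 0.2 kcal/mol.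

Over 461 counted pairs, made of 357 reactions of this class, a barrier's move has a median size of 5.6 kcal/mol, a gap's move one of 0.7 kcal/mol, and eight of ten gaps move by no more than 1.4 kcal/mol; 356 of the pairs have a gap that is called at B3LYP/def2-SVP: at B3LYP-D3(BJ)/def2-SVP the order is kept in 318 of these, turned round in 1 and too close to call in 37; this pair is one of those counted.

When a further pair of the class is taken up, the estimate of the gap at B3LYP-D3(BJ)/def2-SVP is the gap at B3LYP/def2-SVP, to within 1.4 kcal/mol in eight cases of ten; against a gap's 0.7 kcal/mol, a barrier's own median move is 5.6 kcal/mol: twice as much or more; these numbers are on the change of level alone, not on how true either level is.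

Here the gap moves by 0.2 kcal/mol, which is within the allowance of 1.4 kcal/mol; the pair's order, called at B3LYP/def2-SVP, comes too close to call at B3LYP-D3(BJ)/def2-SVP.

How often such an estimate holds was counted on some computed cases of the class; for further cases it may hold less often.

B3LYP-D3(BJ)/def2-SVP puts the barriers too low: on the same geometries ωB97M-V/def2-TZVP gives 18.5 kcal/mol for the 4-fluorophenyl member and 19.0 kcal/mol for the 2-thienyl member.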